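Student: When `[CH:2]#[N+:4][NH-:9]` and `C#Cc1cccnc1` join into a five-membered ring, where does the carbon that carries the pyridine ring end up?

Tutor: Which end of the three-atom chain, C2 or N9, bonds to that carbon? Let us work toward this from the drawings, where a good deal can be read by eye. Write the partners with their labels: `[CH:2]#[N+:4][NH-:9]` and `c1cncc([C:6]#[CH:5])c1`. The chain runs C2, N4, N9, and its two ends are C2 and N9, each with one hydrogen. The alkyne partner has the triple bond C5-C6. C5 carries a hydrogen, and C6 carries the pyridine ring.

Each end of the chain has to meet one alkyne carbon, and there are exactly two ways of pairing them. On the substituted carbon at carbon path, C2-C6 forms and N9-C5 forms: `[CH:2]#[N+:4][NH-:9].c1cncc([C:6]#[CH:5])c1>>c1cncc(-[c:6]2[cH:2][n:4][nH:9][cH:5]2)c1`. On the substituted carbon at nitrogen path, C2-C5 forms and N9-C6 forms: `[CH:2]#[N+:4][NH-:9].c1cncc([C:6]#[CH:5])c1>>c1cncc(-[c:6]2[nH:9][n:4][cH:2][cH:5]2)c1`. Either way, the same five atoms close a ring, and C2-N4, N4-N9 and C5-C6 are already in place in the partners. Each of C2, C5 and N9 keeps its hydrogen. The two products, `c1cncc(-[c:6]2[cH:2][n:4][nH:9][cH:5]2)c1` and `c1cncc(-[c:6]2[cH:5][cH:2][n:4][nH:9]2)c1`, differ in the neighbours of C6. In the one, C6 is joined to C2 and C5 in the ring; in the other, it is joined to N9 and C5. That is all the drawings can tell us, and the path names come from it.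

Three questions stay open. How far have the new bonds come at each transition state? How high is each barrier? And what tells the two transition states apart?

Take the bonds. In both transition states the reacting atoms form a ring of five atoms. One note on terms before we go on: by bond order is meant the Wiberg bond order in the IAO basis, by charge the IAO charge, at B3LYP-D3(BJ)/def2-SVP. Pairing C2 with C6 and N9 with C5, the optimised structure has C2-C6 at 2.35 Å and N9-C5 at 2.35 Å at the transition state of the substituted carbon at carbon path. At the transition state of the substituted carbon at carbon path, C2-C6 and N9-C5 are about equally far along. Pairing C2 with C5 and N9 with C6, the optimised structure has C2-C5 at 2.30 Å and N9-C6 at 2.50 Å at the transition state of the substituted carbon at nitrogen path. Where do these saddle points stand between the partners and the product? The transition state is early in both paths.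

Now the heights. Energies are given in electronic energy at ωB97M-V/def2-TZVP//B3LYP-D3(BJ)/def2-SVP in the gas phase, unless something else is named, and a barrier is counted from the separated molecules. Both paths start from the same two molecules, and their barriers stand on one scale. Going from the substituted carbon at carbon path to the substituted carbon at nitrogen path lowers the barrier in electronic energy above the separated molecules at ωB97M-V/def2-TZVP//B3LYP-D3(BJ)/def2-SVP in the gas phase by 1.2 kcal/mol, from 9.5 kcal/mol to 8.3 kcal/mol. On your question of where the ring-bearing carbon ends up, the computed result is this: the substituted carbon at nitrogen path is favoured over the substituted carbon at carbon path, of the paths computed.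

What tells the two saddle points apart? Begin with the ends of the chain, where the two paths are about the same in the charge on C2 and the charge on N9, all at the transition state. Now look at the two alkyne carbons, C6 and C5, in that sequence. For the substituted carbon at carbon path, the calculation places a charge of -0.06 e on C6 at the transition state of the substituted carbon at carbon path and a charge of -0.19 e on C5. For the rival pairing, the same two atoms carry a charge of -0.03 e on C6 at the transition state of the substituted carbon at nitrogen path and a charge of -0.22 e on C5.

And at the far end of each path, with the two products in hand? The reaction energy in electronic energy between the separate, relaxed molecules of the two sides at ωB97M-V/def2-TZVP//B3LYP-D3(BJ)/def2-SVP in the gas phase on the substituted carbon at carbon path, -110.7 kcal/mol, and that on the substituted carbon at nitrogen path, -111.2 kcal/mol, are about the same.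

A second pair of barrier numbers comes from the calculation as well, for you to set beside the pair you have already seen: the barrier in electronic energy above the separated molecules at B3LYP-D3(BJ)/def2-SVP in the gas phase on the substituted carbon at nitrogen path, 4.9 kcal/mol, is lower than that on the substituted carbon at carbon path, 6.8 kcal/mol.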